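The forecaster could see the structures, the bonds that change, the level, the medium and what was asked. It could see no number of the calculation: no energy, no distance, no bond order.

The step as drawn runs `Cc1cccc([C:2]#[N+:4][S-:5])c1.C[CH:3]=[CH2:1]>>Cc1cccc([C:2]2=[N:4][S:5][CH2:1][C@H:3]2C)c1`. The step drawn here, read from left to right, is a 1,3-dipolar cycloaddition of a nitrile sulfide to an alkene. Partner A is `Cc1cccc([C:2]#[N+:4][S-:5])c1`, which bears C2, N4 and S5, and partner B is `[CH2:1]=[CH:3]C`, which bears C1 and C3. The aryl ring with its methyl group stands on C2, and S5 stands at the other end of partner A. On partner B, C3 carries a methyl group and C1 is the open methylene end. Two bonds form, C2-C3 and S5-C1, while C3-C1 drops to a single bond and C2-N4 drops from a triple to a double bond. The product holds a five-membered ring.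

How long should the two forming contacts be at the saddle point? The forecaster reasoned that a large and soft sulfur atom would make a long bond to carbon. S5-C1 should therefore be the longer contact, and C2-C3 should be the shorter one.

How far along should the saddle point lie? The forecaster argued that the dipole was a high-energy species with a weak nitrogen-sulfur linkage. It reasoned that the product would gain two sigma bonds and a ring for the loss of one pi bond and part of the conjugation of the dipole. The forecaster concluded that so strongly exothermic a step should have an early transition state.

How high should the barrier be above the complex of the two partners? The forecaster reasoned that the intrinsic reactivity of the nitrile sulfide would keep the climb down. It reasoned that the methyl group on C3 would push the climb up by hindering the approach of C2. Its figure for the barrier would come from weighing these two against each other.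

Now the calculated structure, with the carbon-carbon contact as the opening question. The path ends with C2-C3 measuring 1.53 Å at the product end of the path, and the optimised saddle point has C2-C3 measuring 2.27 Å at the transition state. The forecast of 2.25 Å for C2-C3 came out 0.02 Å too short, which counts as a hit.

The sulfur-carbon contact is the next question. For this bond the calculation has S5-C1 measuring 1.85 Å at the product end of the path and S5-C1 measuring 2.71 Å at the transition state. On the sulfur side, the forecast of 2.50 Å for S5-C1 came out 0.21 Å too short.

How far have the bonds come at the saddle point? By bond order is meant the Wiberg bond order in the IAO basis, by charge the IAO charge, at B3LYP-D3(BJ)/def2-SVP. Across the two new contacts, the bond order of C2-C3 at the transition state, 0.28, and that of S5-C1, 0.27, are about the same. C2-C3 has covered 29% of the way to its product bond order at the transition state, and S5-C1 has covered 27% of the way to its product bond order. The multiple bonds of the two partners stand at a bond order of 2.11 for C2-N4 and a bond order of 1.65 for C3-C1. The two forming bonds have made 28% of their change in bond order on average. The blind forecast that the transition state would be early holds: the saddle point is early.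

Where does the charge sit on partner A? The sulfur end runs from S5 with a charge of -0.10 e at the reactant end of the path to S5 with a charge of 0.04 e at the transition state. The carbon end runs from C2 with a charge of 0.12 e at the reactant end of the path to C2 with a charge of 0.10 e at the transition state.

What does the step cost in energy, and what does it return? The level is ωB97M-V/def2-TZVP//B3LYP-D3(BJ)/def2-SVP in the gas phase and the energies are given in electronic energy, unless something else is named; a barrier is counted from the complex of the two partners. The path has a single stage. Each partner has to change shape to reach the saddle point, and the electronic distortion energy of partner B at B3LYP-D3(BJ)/def2-SVP in the gas phase, 5.7 kcal/mol, is smaller than that of partner A, 15.9 kcal/mol. Set beside these costs stands an electronic interaction energy of -15.2 kcal/mol between the two distorted partners at the transition state at B3LYP-D3(BJ)/def2-SVP in the gas phase. At the other end of the path stands a reaction energy in electronic energy between the minima at the two ends of the path at ωB97M-V/def2-TZVP//B3LYP-D3(BJ)/def2-SVP in the gas phase that comes to -45.7 kcal/mol.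

That leaves the height of the saddle point itself. In the calculation, the barrier in electronic energy above the complex of the two partners in the gas phase, always with the saddle point and the minima on both sides as optimised at B3LYP-D3(BJ)/def2-SVP, comes to 13.7 kcal/mol at B3LYP-D3(BJ)/def2-SVP, 16.2 kcal/mol at B3LYP/6-31G(d), 13.2 kcal/mol at B3LYP-D3(BJ)/6-31G(d), 12.9 kcal/mol at PBE0-D3(BJ)/def2-TZVP and 16.3 kcal/mol at ωB97M-V/def2-TZVP. The blind forecast of 13.0 kcal/mol for the barrier in electronic energy above the complex of the two partners at ωB97M-V/def2-TZVP//B3LYP-D3(BJ)/def2-SVP in the gas phase came out 3.3 kcal/mol too low.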